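Read the groups off the left side first, in `CCC[C:7](=[O:8])/[CH:5]=[CH:9]\[O:2][Si:3](C)(C)C>>CCC/[C:7]([O:8][Si:3](C)(C)C)=[CH:5]/[CH:9]=[O:2]`: Si3 carries three methyl groups and sits on O2, O2 sits on C9, and C9 carries one hydrogen. As drawn, from left to right, this step is a 1,5-shift of a silyl group between the two oxygens of a silyl enol ether of a 1,3-dicarbonyl compound.

The reactant has a ketone at one end and a silyl enol ether at the other. C7 is the ketone carbon: it bears the propyl chain, has a double bond to O8 and is bonded to C5. C5 carries one hydrogen and has a double bond to C9. That double bond is drawn with C7 and O2 on the same side. The reacting atoms therefore form a chain, O8, C7, C5, C9, O2, with Si3 on the O2 end and the open carbonyl oxygen O8 at the other end.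

Reactant and product are isomers, and neither carries a formal charge. One bond forms and one breaks: O8-Si3 forms and O2-Si3 breaks. The remaining four changes lie along the chain. C7-C5 rises to a double bond, and C9-O2 rises to a double bond. O8-C7 drops to a single bond, and C5-C9 drops to a single bond.

The product is a silyl enol ether at the other oxygen, with an aldehyde at the far end. O8 now bears the trimethylsilyl group, C7 keeps the propyl chain and has gained the double bond to C5, and C9 is the aldehyde carbon with O2 as its carbonyl oxygen. The C7-C5 double bond is drawn with O8 and C9 on the same side.

Barriers from the reactant at its lowest located minimum, in electronic energy, in the gas phase, on geometries optimised at B3LYP-D3(BJ)/def2-SVP. 10.8 kcal/mol at B3LYP-D3(BJ)/def2-SVP, 10.6 kcal/mol at ωB97M-V/def2-TZVP: this step's barrier moves by -0.2 kcal/mol between the two. Over 49 steps of the class, computed alike, that change has a median of +0.1 kcal/mol; its middle eight tenths run from -0.5 kcal/mol to +0.5 kcal/mol: this step lies inside that span. Between B3LYP-D3(BJ)/def2-SVP and ωB97M-V/def2-TZVP the class's median move is small, +0.1 kcal/mol: on a next step of this class computed alike it is the allowance that counts: 0.6 kcal/mol around the barrier at B3LYP-D3(BJ)/def2-SVP with the median added, as in eight of ten or more of these steps. For this step too the sum came within the allowance: 10.9 kcal/mol, 0.3 kcal/mol from its barrier at ωB97M-V/def2-TZVP.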